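Notes on `C[C:2]#[N+:6][CH2-:7].C/[CH:4]=[N:3]/C>>C[C:2]1=[N:6][CH2:7][N:3](C)[C@H:4]1C`, groups on the reacting atoms: C2 carries a methyl group, C4 carries a methyl group and one hydrogen, N3 carries a methyl group, and C7 is a methylene end with nothing else on it. The step drawn here, read from left to right, is a 1,3-dipolar cycloaddition of a nitrile ylide to an imine.

Left side: two molecules. The nitrile ylide is a chain of C2, N6 and C7, with a triple bond from C2 to N6, a formal plus charge on N6 and a formal minus charge on C7. The imine has its double bond between C4 and N3. Right side: one molecule, a five-membered ring of C2, N6, C7, N3 and C4. New bonds: C2-C4 forms and C7-N3 forms. C4-N3 drops to a single bond. The triple bond of the ylide is a double bond in the ring, and both formal charges are gone. C4 is a stereocentre in the product, drawn with one fixed configuration.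

Both reaction energies are differences between the separate, relaxed molecules of the two sides, product side less reactant side; the geometries, the harmonic frequencies and the energies all come from one level, B3LYP-D3(BJ)/def2-SVP in the gas phase; the class is one in which two molecules become one; each species counts as an ideal gas at 1 atm, 298.15 K. This step's reaction energy: -61.9 kcal/mol in electronic energy, -42.4 kcal/mol in free energy; the correction is +19.5 kcal/mol. The entropy term alone comes to +15.2 kcal/mol: the product is one molecule where two moved and turned freely, and that motion is now vibration; the rest of the correction, +4.3 kcal/mol, is zero-point energy and thermal enthalpy. Class aside, over 22,021 computed steps in which two molecules become one, none larger than 28 non-hydrogen atoms, the median correction is +18.1 kcal/mol, four in five from +16.1 kcal/mol to +19.7 kcal/mol; without a class to go by, the estimate is the electronic reaction energy plus 18.1 kcal/mol, give or take 2.0 kcal/mol. That margin comes from the classes counted, most of them cycloadditions, and does not hold for every class: many steps that join two molecules add only about 15 kcal/mol. In this class by itself 45 steps are counted: a median correction of +19.3 kcal/mol, with four in five from +18.7 kcal/mol to +20.1 kcal/mol; the step told here stands inside that range. To estimate the reaction energy in free energy of a further step of this class, add 19.3 kcal/mol to its electronic reaction energy and allow 0.8 kcal/mol, that range's farthest reach from its median; a margin here is on the correction alone, not on the reaction energy's own accuracy. On this step, by the count of molecules alone, -61.9 kcal/mol plus 18.1 kcal/mol gives -43.8 kcal/mol, 1.4 kcal/mol from the computed -42.4 kcal/mol: inside the count's margin of 2.0 kcal/mol. The class's rule, worked likewise: -61.9 kcal/mol plus 19.3 kcal/mol gives -42.6 kcal/mol, 0.2 kcal/mol from the computed -42.4 kcal/mol, inside the class's margin of 0.8 kcal/mol; on this step the class's rule is the closer of the two.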